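`[n:2]1(-[c:7]2[c:4](ccc[c:3]2[Cl:6])[Cl:8])[c:9]2c(c[n:1]1)c(Nc1cc(C(NC)=O)ccc1C)nc[n:5]2`

Start at the amide, whose nitrogen carries a methyl group. It sits on a benzene ring that also bears a methyl group, and an amine nitrogen links that ring to the six-membered, two-nitrogen half of a fused bicycle. The other half is a five-membered ring holding N1 and N2, bonded to each other. From N2 a single bond runs out to a dichlorophenyl ring, and that bond, N2-C7, is the moving part. What happens here is a biaryl-type turn through the plane. Around N2-C7, C4 bears a chlorine, C3 bears a chlorine, C9 belongs to a fused ring and N1 is bare. Going through the plane brings C9 past C3 and N1 past C4. OrbMol v2 (a neural network potential) yielded energies and structures.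

The forecaster, seeing only the drawing, reasoned that a chlorine on each side of C7 left neither side any escape as the rings came into line. It stood the dichlorophenyl ring almost square to the fused bicycle at the start, giving up only the limited conjugation across N2-C7, and allowed a little shortfall from a full right angle for the unequal faces of the bicycle and a weak attraction between chlorine and ring. It took the chlorine on C4 meeting bare N1 as the milder contact, helped by the splayed outer angles of the five-membered ring. It judged the chlorine on C3, reaching past C9 towards N5, the harder one, like a crowded bay. It allowed relief from a stretched N2-C7, in-plane bending towards N1, opened angles at C3 and C4, and some puckering. Even so, with both chlorines passing at once, it settled on a high barrier, with the amide arm a bystander.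

Now the calculation. In the form it leaves the angle between the two ring planes is about 80°, at the saddle point 5°, in the form it reaches about 85°. On the twist at the start the forecaster gave 82°, which is about 2° too wide. The potential was built to copy ωB97M-V in def2-TZVPD. The torsion C9-N2-C7-C4 measures 178° at the saddle. Where C9 passes C3, the nearest approach is N5···Cl6 at 2.81 Å. Where N1 passes C4, N1···Cl8 closes to 2.72 Å in the transition state. The angle C9-N2-C7 is 127° in the form it leaves, 136° at the saddle and 127° in the form it reaches. N2-C7 moves from 1.41 Å through 1.44 Å at the saddle point to 1.41 Å. Counting starts at the first minimum, in gas-phase electronic energy. The calculation puts a 28.8 kcal/mol barrier on this turn. One starting conformer underlies the barrier. End minus start comes to 0.0 kcal/mol, and the two count as level. A turn in the opposite sense is equivalent in the drawing, as one ring is symmetric about the axis, and was not computed. For the barrier the guess stood at 20.0 kcal/mol, 8.8 kcal/mol too low.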